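On seeing `C[c:6]1[cH:1][cH:2]c(=O)o[cH:3]1.COB(OC)[C:9]#[CH:8]>>COB(OC)[C:9]1=[CH:8][C@H:3]2OC(=O)[C@@H:2]1[CH:1]=[C:6]2C`, the forecaster thought of the price: the ring would have to give up its stabilisation on the way to the product. As drawn, from left to right, this step is a Diels-Alder reaction of a 2-pyrone with an alkyne. Partner A is `C[c:6]1[cH:1][cH:2]c(=O)o[cH:3]1`, which bears C1, C2, C3 and C6, and partner B is `[CH:8]#[C:9]B(OC)OC`, which bears C8 and C9.

Two bonds form, C2-C9 and C3-C8. In the ring, C2 sits beside the carbonyl carbon and C3 beside the ring oxygen. On the alkyne, C9 carries the boron and C8 its hydrogen. The methyl group sits on C6, which takes part in neither new bond.

The forecaster reasoned that a ring paying this price would need a real push, and that the barrier should stand above that of a simple open-chain diene meeting an activated partner. The methyl group should add a little donor strength and trim the barrier slightly. For the two new bonds, the forecaster reasoned that the ring oxygen would donate into C3, and mistook C3 for the electron-rich end of the diene and C2 for the electron-poor end, when in this pyrone it is the other way round. The forecaster pictured the empty orbital on boron drawing density out of the triple bond. Positive character should then build at C8, with C9 shielded by the boron. On that view of the diene, the forecaster concluded that C3 and C8 would be the best match, and that C3-C8 should be the shorter of the two forming bonds at the transition state, with C2-C9 the longer. The forecaster reasoned that the lost ring stabilisation and the bending of the linear alkyne carbons would put the transition state at the midpoint of the path.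

Now to the optimised structure, a true saddle point with a single imaginary frequency of 510i cm-1. Between the ring carbon beside oxygen and the alkyne's terminal carbon, the structure has C3-C8 measuring 1.98 Å at the transition state. The forecast of 2.15 Å for C3-C8 was 0.17 Å too long. At the carbonyl end of the ring, the structure has C2-C9 measuring 2.55 Å. The forecast of 2.45 Å for C2-C9 was 0.10 Å too short, which counts as a hit. For scale, the path finishes with C3-C8 measuring 1.52 Å at the product end of the path and C2-C9 measuring 1.54 Å.

Distances alone tell a chemist only part of the story, and the electrons come next. By bond order is meant the Wiberg bond order in the IAO basis, by charge the IAO charge, at B3LYP-D3(BJ)/def2-SVP. How far have the two forming bonds come? The saddle point has a C3-C8 bond order of 0.46 at the transition state and a C2-C9 bond order of 0.22. Within partner A, the same structure has a C1-C6 bond order of 1.42, a C2-C1 bond order of 1.44 and a C6-C3 bond order of 1.28. On partner B, it has a C9-C8 bond order of 2.41. Counted as progress, C3-C8 has made 46% of its change in bond order, and C2-C9 has made 23% of its change in bond order. The two forming bonds have made 35% of their change in bond order on average. Along the path the bonds change in one stage. As for where the saddle point sits on the path, the blind forecast that the transition state would be central does not hold: the transition state is early.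

Charge and orbitals are quick to check. Across the pair, partner A has given up 0.03 e of charge at the transition state, and partner B has taken up 0.03 e of charge at the transition state. For the frontier orbitals, the gap from the HOMO of partner A to the LUMO of partner B at B3LYP-D3(BJ)/def2-SVP, 6.1 eV, and the gap from the HOMO of partner B to the LUMO of partner A at B3LYP-D3(BJ)/def2-SVP, 5.9 eV, are about the same.

Then comes the energy bill. The level is ωB97M-V/def2-TZVP//B3LYP-D3(BJ)/def2-SVP in the gas phase and the energies are given in electronic energy, unless something else is named; a barrier is counted from the separated molecules. The whole step comes with a reaction energy in electronic energy between the separate, relaxed molecules of the two sides at ωB97M-V/def2-TZVP//B3LYP-D3(BJ)/def2-SVP in the gas phase that comes to -36.1 kcal/mol. The cost of reaching the saddle point has two sides. On one side, the electronic distortion energy of partner B at B3LYP-D3(BJ)/def2-SVP in the gas phase, 10.5 kcal/mol, is smaller than that of partner A, 21.4 kcal/mol. On the other side stands an electronic interaction energy of -18.4 kcal/mol between the two distorted partners at the transition state at B3LYP-D3(BJ)/def2-SVP in the gas phase. The 21.4 kcal/mol of electronic energy to distort partner A, the 10.5 kcal/mol of electronic energy to distort partner B and the electronic interaction energy of -18.4 kcal/mol between them add up to the barrier of 13.5 kcal/mol in electronic energy above the separated molecules at B3LYP-D3(BJ)/def2-SVP in the gas phase. The climb for the step comes out as a 19.1 kcal/mol barrier in electronic energy above the separated molecules at ωB97M-V/def2-TZVP//B3LYP-D3(BJ)/def2-SVP in the gas phase. The blind forecast of 27.0 kcal/mol for the barrier in electronic energy above the separated molecules at ωB97M-V/def2-TZVP//B3LYP-D3(BJ)/def2-SVP in the gas phase was 7.9 kcal/mol too high.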